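In `[H]/N=[C:8](\[C:9]#[N:3])[CH:7]=O` the carbon C8 carries three groups. One is the imine nitrogen with its hydrogen, one is the cyano group made of C9 and N3, and one is the formyl carbon C7 with its oxygen. The cyano nitrogen N3 has C9 as its only neighbour.

What does the product ask of these atoms? In `N=[C:8]=[C:9]=[N:3][CH:7]=O` the formyl carbon C7 sits on N3. The bond C7-N3 forms and the bond C8-C7 breaks. The formyl group keeps its hydrogen and its oxygen as it passes from C8 to the far end of the cyano group. As drawn, C8-C9 rises to a double bond. The triple bond of the cyano group is drawn as a double bond in the product, so a chain of cumulated double bonds runs from the imine nitrogen through C8 and C9 to N3.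

Which atoms take part at the saddle point? C7, C8, C9 and N3 are the reacting atoms, and at the transition state they form a ring of four atoms.

Where do the structures come from? The saddle point and the minima on both sides of it were optimised at B3LYP-D3(BJ)/def2-SVP in the gas phase. Every other level named below is a single point on those structures. For the energies one convention applies: unless something else is named, an energy here is an electronic energy at B3LYP-D3(BJ)/def2-SVP in the gas phase, and a barrier is counted from the minimum at the reactant end of the path.

Two questions are now open. How does the barrier of this formyl shift respond when the energy is taken at another level on these structures? And how high is it at each level?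

The shifts come before the barriers. The level that keeps the same basis set is taken up at the start: going from B3LYP-D3(BJ)/def2-SVP to B3LYP/def2-SVP//B3LYP-D3(BJ)/def2-SVP, in electronic energy in the gas phase, moves the barrier, counted from the minimum at the reactant end of the path, by 0.2 kcal/mol, which counts as about the same.

What happens at the level that also changes the basis set? For this saddle point, going from B3LYP-D3(BJ)/def2-SVP to ωB97M-V/def2-TZVP//B3LYP-D3(BJ)/def2-SVP, in electronic energy in the gas phase, raises the barrier, counted from the minimum at the reactant end of the path, by 2.1 kcal/mol.

That leaves the height of the barrier itself, level by level. Here the calculation finds that, keeping the structures of the saddle point and of the minima on both sides as B3LYP-D3(BJ)/def2-SVP gave them, the barrier in electronic energy above the minimum at the reactant end of the path in the gas phase is 75.9 kcal/mol at B3LYP-D3(BJ)/def2-SVP, 76.0 kcal/mol at B3LYP/def2-SVP, 76.9 kcal/mol at M06-2X/def2-TZVP and 78.0 kcal/mol at ωB97M-V/def2-TZVP.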